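Two bonds are at stake in `C[C:2](=O)[O:7]/[C:1](C)=[CH:3]\[C:9](c1ccco1)=[O:8]>>C[C:2](=O)[O:8]/[C:9](c1ccco1)=[CH:3]\[C:1](C)=[O:7]`: O8-C2 forms and O7-C2 breaks, and the acetyl group passes from one oxygen atom of the molecule to the other. The reactant is an enol acetate. Its acetyl carbon C2 bears a methyl group and a carbonyl oxygen and is held by O7, which stands on C1. C1 carries a second methyl group and is doubly bonded to C3, a carbon with one hydrogen. C3 is joined to C9, a ketone carbon whose oxygen is O8. C9 also bears a furan ring, attached through the ring carbon next to the ring oxygen. Three carbon atoms, C1, C3 and C9, lie between the two oxygen atoms O7 and O8. The bonding along this chain changes in the same step: C1-O7 rises to a double bond, C3-C1 drops to a single bond, C9-C3 rises to a double bond and O8-C9 drops to a single bond. In the product, C9 is the enol carbon, bearing O8 with its new acetyl group, and C1 is a ketone carbon with O7 as its carbonyl oxygen. The numbers of 35 reactions of our own computing, each, as drawn, a 1,5-shift of an acyl group between the two oxygens of an enol ester of a 1,3-dicarbonyl compound, stand together on a card (a summary in numbers, counted over reactions of one class) of this reaction's class; all of them start from an enol formate, acetate or other ester formed at the acetyl group of a 1,3-diketone, or an enol acetate formed at the formyl group of a 3-oxoaldehyde; their size: 14 to 23 non-hydrogen atoms in all. The setting: electronic energy, ωB97M-V/def2-TZVP//B3LYP-D3(BJ)/def2-SVP, the gas phase; a barrier is measured from the minimum at the reactant end of the path. From 12.4 kcal/mol to 16.6 kcal/mol run the middle eight tenths of the card's barriers; the median of all is 14.5 kcal/mol. With each member left out in turn, the median of the others misses its barrier by 1.1 kcal/mol on the mean and comes within two kcal/mol for 77% of them. Estimated from the other members alone, this reaction's barrier is 14.5 kcal/mol. This reaction's calculated barrier is 14.3 kcal/mol. Held against the range that eight in ten of the card's barriers fill, this barrier lies inside it. At 0.2 kcal/mol too high, the estimate's miss is smaller than the card's mean error of 1.1 kcal/mol. At the saddle point, O8-C2 spans 1.67 Å to 1.78 Å over the card's middle eight tenths, is estimated at 1.75 Å and calculated at 1.74 Å; O7-C2 spans 1.68 Å to 1.80 Å over the card's middle eight tenths, is estimated at 1.76 Å and calculated at 1.74 Å.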